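`C=C[N:1]=[N+:2]=[N-:9].N#CC[C:4]1=[CH:5]CCCC1`

The bonds to be made are N1-C4 and N9-C5, and the drawing to check them against is `C=C[N:1]=[N+:2]=[N-:9].N#CC[C:4]1=[CH:5]CCCC1>>C=C[N:1]1[N:2]=[N:9][C@@H:5]2CCCC[C@:4]12CC#N`. Take nothing on trust and read the atoms. N1 carries the vinyl group and stands at one end of the chain N1, N2, N9; N2 is the central nitrogen, with the formal positive charge, and N9 the terminal one, with the formal negative charge. In the other molecule, C4 and C5 are the two doubly bonded carbons of a six-membered ring; C4 bears the cyanomethyl group and C5 bears one hydrogen. The new links are only part of the drawn change. C4-C5 drops to a single bond, and N1-N2 drops to a single bond too. N2 and N9 are drawn doubly bonded on both sides of the arrow, and their formal charges are gone in the product. The drawn product holds a five-membered ring of three nitrogens and two carbons, fused to the six-membered carbon ring.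

As drawn, from left to right, this step is a 1,3-dipolar cycloaddition of an azide to an alkene.

A class name settles nothing for this pair of molecules; the height of the barrier and the place of the transition state stay open until the calculation speaks. The sceptic's opening demand is plain terms: the setting, unless another is named: electronic energy, B3LYP-D3(BJ)/def2-SVP, the gas phase, with a barrier measured from the complex of the two partners. Likewise, charges are IAO charges and bond orders are Wiberg bond orders in the IAO basis.

How far apart do N1 and C4 stand, and N9 and C5, near the start? The point at 2% of the stretch of the path in which the bonds change has an electronic energy at B3LYP-D3(BJ)/def2-SVP in the gas phase of 12.6 kcal/mol above the complex of the two partners, with 2.51 Å for N1-C4 (bond order 0.05), 2.57 Å for N9-C5 (0.06).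

How high is the barrier on the way to N1-C4 and N9-C5? The calculation puts it at a barrier of 21.5 kcal/mol in electronic energy above the complex of the two partners at B3LYP-D3(BJ)/def2-SVP in the gas phase. Beside it stands a barrier of 26.8 kcal/mol in electronic energy above the complex of the two partners at ωB97M-V/def2-TZVP//B3LYP-D3(BJ)/def2-SVP in the gas phase.

Where on the stretch does the transition state stand? 43% of the stretch of the path in which the bonds change lies before the transition state. And how far have N1-C4 and N9-C5 changed at that point? At the transition state the two forming bonds stand, on average, at 36% of their change in bond order; under 40% counts as early and over 60% as late, so it is early; the per cent of the stretch measures something else, the place on the way. Over the whole route, the path runs in one stage.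

How short are N1-C4 and N9-C5 beyond the transition state? The point at 76% of the stretch of the path in which the bonds change has an electronic energy at B3LYP-D3(BJ)/def2-SVP in the gas phase of 9.2 kcal/mol above the complex of the two partners, with 1.88 Å for N1-C4 (bond order 0.66), 1.70 Å for N9-C5 (0.82).

At 76% of that stretch the path is not yet at its end: the energy there lies 29.6 kcal/mol above the minimum at the product end of the path. The calculation assigns the step a -20.4 kcal/mol reaction energy in electronic energy between the minima at the two ends of the path at B3LYP-D3(BJ)/def2-SVP in the gas phase.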